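`FC(F)(F)O/[CH:4]=[CH:3]/[CH:1]=[CH:8]\[CH:9]=[CH:5]/[CH:6]=[CH2:2]`

Here is the bond you have to make, C2-C4, in the step `FC(F)(F)O/[CH:4]=[CH:3]/[CH:1]=[CH:8]\[CH:9]=[CH:5]/[CH:6]=[CH2:2]>>FC(F)(F)O[C@@H:4]1[CH2:2]\[CH:6]=[CH:5]/[CH:9]=[CH:8]\[CH:1]=[CH:3]/1`. Nothing is marked to break. C4 carries the trifluoromethoxy group, and C2 is the methylene end of the chain. C2-C6, C5-C9, C8-C1 and C3-C4 each drop to a single bond, and C6-C5, C9-C8 and C1-C3 each rise to a double bond. The product is a ring of eight carbon atoms.

As drawn, from left to right, this step is an 8 pi electrocyclic ring closure of an octatetraene. The barrier is counted from the lowest conformer of the tetraene; the reactant end of the computed path is a coiled form of the chain that lies above that conformer, so a height counted from that end is smaller and is not the barrier of the reaction.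

So what number do you quote as the barrier of this step? Which kind of energy do you mean, and from which zero do you count? We need a convention before we can answer: unless something else is named, an energy here is an electronic energy at ωB97M-V/def2-TZVP on geometries from B3LYP-D3(BJ)/def2-SVP in the gas phase and a barrier is counted from the reactant at its lowest located minimum.

Start with the bare electronic energy, where the saddle point carries a barrier of 18.0 kcal/mol at ωB97M-V/def2-TZVP//B3LYP-D3(BJ)/def2-SVP in the gas phase, in electronic energy, above the reactant at its lowest located minimum. What happens when you add the zero-point energy? You get a barrier of 18.8 kcal/mol at ωB97M-V/def2-TZVP//B3LYP-D3(BJ)/def2-SVP in the gas phase, in electronic energy with zero-point energy, above the reactant at its lowest located minimum. Going from electronic energy to electronic energy with zero-point energy at B3LYP-D3(BJ)/def2-SVP in the gas phase moves the barrier, counted from the reactant at its lowest located minimum, by 0.8 kcal/mol: the two values count as about the same.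

Now take the enthalpy of activation, which is the difference in heat content, at constant pressure, between the saddle point and the starting minimum. For this step the calculation has a barrier of 17.7 kcal/mol at ωB97M-V/def2-TZVP//B3LYP-D3(BJ)/def2-SVP in the gas phase, in enthalpy, above the reactant at its lowest located minimum.

And the free energy? Taken harmonically, it comes to a barrier of 22.0 kcal/mol at ωB97M-V/def2-TZVP//B3LYP-D3(BJ)/def2-SVP in the gas phase, in free energy (harmonic, 1 atm), above the reactant at its lowest located minimum. Going from electronic energy to free energy (harmonic, 1 atm) at B3LYP-D3(BJ)/def2-SVP in the gas phase raises the barrier, counted from the reactant at its lowest located minimum, by 4.0 kcal/mol. What if you treat the low modes differently? Then you arrive at a barrier of 20.8 kcal/mol at ωB97M-V/def2-TZVP//B3LYP-D3(BJ)/def2-SVP in the gas phase, in free energy (low modes after Grimme, 1 atm), above the reactant at its lowest located minimum. Going from electronic energy to free energy (low modes after Grimme, 1 atm) at B3LYP-D3(BJ)/def2-SVP in the gas phase raises the barrier, counted from the reactant at its lowest located minimum, by 2.8 kcal/mol.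

What about the standard state? Change it, and the harmonic figure stands as a barrier of 22.0 kcal/mol at ωB97M-V/def2-TZVP//B3LYP-D3(BJ)/def2-SVP in the gas phase, in free energy (harmonic, 1 M), above the reactant at its lowest located minimum. The same change, with the low modes treated your second way, brings a barrier of 20.8 kcal/mol at ωB97M-V/def2-TZVP//B3LYP-D3(BJ)/def2-SVP in the gas phase, in free energy (low modes after Grimme, 1 M), above the reactant at its lowest located minimum.

Now the zero of the count. Move it along the path, and the same saddle point carries a barrier of 6.6 kcal/mol at ωB97M-V/def2-TZVP//B3LYP-D3(BJ)/def2-SVP in the gas phase, in electronic energy, above the minimum at the reactant end of the path.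

Where does the step lead? The step has a reaction energy of -21.4 kcal/mol at B3LYP-D3(BJ)/def2-SVP in the gas phase, in electronic energy, between the minima at the two ends of the path. The step shows a reaction energy of -25.0 kcal/mol at ωB97M-V/def2-TZVP//B3LYP-D3(BJ)/def2-SVP in the gas phase, in electronic energy, between the minima at the two ends of the path.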